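What does the transition state of the step `[CH:4](=[O:8])c1cc2[C@H](C)[C@@H](c3ccc(O)cc3)Oc2cc1.c1ccccc1N1N=C2CCCN2[C:3]1.CO>>[C@@H:4]([O-:8])([c:3]1n2CCCc2n[n+]1-c1ccccc1)c1ccc2O[C@@H]([C@H](c2c1)C)c1ccc(O)cc1.CO` look like, and how high is its barrier?

C4 is the aldehyde carbon of the substrate: it carries one hydrogen and O8, and it is bonded to a benzene ring. That benzene ring is fused to a five-membered ring that holds an oxygen, and this oxygen stands para to the aldehyde group. C3 is the carbene carbon of the phenyltriazolylidene; it bears no hydrogen and lies between two ring nitrogens. One of these nitrogens carries the phenyl group, and the other is shared with a fused five-membered ring. The methanol appears unchanged on both sides of the arrow. The step is an addition of an N-heterocyclic carbene to an aldehyde, with methanol beside the oxygen.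

In the product, C4-C3 is a new bond and C4-O8 becomes single. O8 there bears a formal negative charge, and the nitrogen with the phenyl group bears a formal positive charge.

How long is the new bond at the saddle point? The optimised structure shows C4-C3 of length 1.98 Å at the saddle point, against C4-C3 at 1.53 Å at the end of the path.

How far have the bond orders moved? Here, the Wiberg bond orders were computed with GFN2-xTB. The computation shows a bond order of 0.44 for C4-C3 at the transition state, beside a bond order of 1.49 for C4-O8.

Now the energies: numbers mean gas-phase electronic energy, counted from the reactant-side minimum; at the start of the path the molecules form a single complex. OrbMol v2 (a neural network potential) supplied both geometries and energies. The potential approximates ωB97M-V with def2-TZVPD. The electronic energies were corrected by a small network taught on like steps at the potential's target DFT level.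

How high is the barrier, and where does the step finish? The climb comes out as a barrier of 11.2 kcal/mol. For the product side, the computed figure is a reaction energy of 3.5 kcal/mol, from start to end of the path, with the products together as one complex. Only one starting conformer and arrangement of the partners was followed. Not drawn is a hydrogen bond at all three points, from a hydroxyl hydrogen of the methanol to O8.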